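Notes on this step, for later. The forecaster could see the structures, the bonds that change, the level, the medium and the question asked; it could see no number of the calculation, neither an energy nor a distance.

The step as drawn: `FC(F)(F)O[C:1](COC/[CH:9]=[CH:4]/[CH:7]=[CH2:6])=[CH2:8]>>FC(F)(F)O[C@:1]12COC[C@@H:9]1[CH:4]=[CH:7][CH2:6][CH2:8]2`. The step drawn here, read from left to right, is an intramolecular Diels-Alder reaction.

Reading the labels off the left side: C1 carries the trifluoromethoxy group through its oxygen and is double-bonded to the methylene carbon C8. From C1 a tether of a methylene, an oxygen and another methylene runs to C9. C9 is double-bonded to C4, C4 is singly bonded to C7, and C7 is double-bonded to the terminal methylene C6. So the four-carbon unit from C9 to C6 is the diene, and C1 with C8 is the double bond it adds across. Two bonds form: C6-C8 and C9-C1. C7-C4 rises to a double bond. C6-C7, C4-C9 and C8-C1 each drop to a single bond. The product has a six-membered carbocycle fused to a five-membered ring that holds the tether oxygen.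

The forecaster reasoned that the oxygen on C1 would be a weak donor to the alkene. It reasoned that the trifluoromethyl group would strongly deactivate that oxygen. The forecaster concluded that the double bond between C1 and C8 would be neither strongly polarized nor strongly activated. It judged the diene to be a plain alkyl-substituted one. The forecaster thought the tether would pay part of the entropic cost. It thought the short link would also add a cost of its own, more so for the trans fold. The forecaster expected an essentially unactivated reaction with a barrier somewhat above that of an intermolecular case.

The forecaster reasoned that C8 was the unsubstituted terminus and that C6 was the free end of the diene. It concluded that C6-C8 would be the more advanced of the two new bonds. The forecaster argued that C1 was substituted and tied into the forming ring by the tether. It expected C9-C1 to be noticeably longer on that account. The forecaster expected neither new bond to be very short. It pictured two unsaturated units still planar at the saddle point, and it concluded that the transition state would be central.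

On to the energies: here the level is ωB97M-V/def2-TZVP//B3LYP-D3(BJ)/def2-SVP in the gas phase, energies are told in electronic energy and a barrier is measured from the minimum at the reactant end of the path, save where something else is named. The climb comes out as a barrier of 24.6 kcal/mol at ωB97M-V/def2-TZVP//B3LYP-D3(BJ)/def2-SVP in the gas phase, in electronic energy, above the minimum at the reactant end of the path. The blind forecast of 27.0 kcal/mol for the barrier in electronic energy above the minimum at the reactant end of the path at ωB97M-V/def2-TZVP//B3LYP-D3(BJ)/def2-SVP in the gas phase came out 2.4 kcal/mol too high. Over the whole step the calculation has a reaction energy of -38.6 kcal/mol at ωB97M-V/def2-TZVP//B3LYP-D3(BJ)/def2-SVP in the gas phase, in electronic energy, between the minima at the two ends of the path. The path has a single stage. Its saddle point has a trans ring fusion and a single imaginary frequency of 478i cm-1.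

Next the two new bonds, one at a time. The optimised saddle point has a C6-C8 distance of 2.24 Å at the transition state. The forecast of 2.20 Å for C6-C8 came out 0.04 Å too short, which counts as a hit. The bond next to the tether shows a C9-C1 distance of 2.23 Å. The forecast of 2.45 Å for C9-C1 came out 0.22 Å too long. Side by side, C6-C8 at the transition state, 2.24 Å, and C9-C1, 2.23 Å, are about the same. For scale, the product end of the path has a C6-C8 distance of 1.55 Å at the product end of the path and a C9-C1 distance of 1.53 Å.

How far has the saddle point come along the path? For this question, bond orders are Wiberg bond orders in the IAO basis and charges are IAO charges, at B3LYP-D3(BJ)/def2-SVP. The two new bonds carry C6-C8 with a bond order of 0.38 at the transition state and C9-C1 with a bond order of 0.31. Along the diene chain the saddle point has C7-C4 with a bond order of 1.38, C6-C7 with a bond order of 1.51 and C4-C9 with a bond order of 1.48. That leaves C8-C1 with a bond order of 1.49. C6-C8 stands at 38% of its change in bond order, and C9-C1 stands at 32% of its change in bond order. The two forming bonds have made 35% of their change in bond order on average. The pair comes with a synchronicity of 0.91 at the transition state. C6-C8 makes up 62% of the stretching of the two forming bonds in the imaginary mode, and C9-C1 makes up 38% of the stretching of the two forming bonds in the imaginary mode. The blind forecast that the transition state would be central does not hold: the transition state is early.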